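A: Start with the bonds. In `OC1=[C:9]2C[N:1]2[CH2:4][NH:3]1` the methylene carbon C4 is held between the two nitrogens N1 and N3. To reach `O/C([C:9]1=[N:1]C1)=[NH+:3]/[CH2-:4]`, C4-N1 breaks. C4 stays on N3, and the drawn product carries a negative formal charge on C4 and a positive one on N3.

B: And the small ring?

A: It survives. N1-C9 rises to a double bond, and the carbon bearing the hydroxyl group, drawn double-bonded to C9 in the reactant, is drawn double-bonded to N3 in the product.

B: So one ring opens and one is kept. What do the reacting atoms look like at the saddle point?

A: There they form a ring of five atoms. The saddle point and the minima on both sides were optimised at B3LYP-D3(BJ)/def2-SVP; every other level is a single point on those geometries.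

B: Then my questions are plain. How high is the barrier at the level of the geometries? What do the other levels give for it? What does each give for the reaction energy? And by how much does each barrier differ from the one at the geometry's own level?

A: A convention before any energy: barriers are counted from the minimum at the reactant end of the path; unless something else is named they are given in electronic energy, in the gas phase, at B3LYP-D3(BJ)/def2-SVP. For the barrier itself, with the saddle point and the minima on both sides kept as optimised at B3LYP-D3(BJ)/def2-SVP, the barrier in electronic energy above the minimum at the reactant end of the path in the gas phase comes to 26.4 kcal/mol at B3LYP-D3(BJ)/def2-SVP, 26.3 kcal/mol at B3LYP/def2-SVP, 32.1 kcal/mol at M06-2X/def2-TZVP and 33.7 kcal/mol at ωB97M-V/def2-TZVP.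

B: Now the reaction energies, in the same order of levels.

A: The calculation finds a 4.6 kcal/mol reaction energy in electronic energy between the minima at the two ends of the path at B3LYP-D3(BJ)/def2-SVP in the gas phase. The next level yields a 3.6 kcal/mol reaction energy in electronic energy between the minima at the two ends of the path at B3LYP/def2-SVP//B3LYP-D3(BJ)/def2-SVP in the gas phase. Then comes a 9.7 kcal/mol reaction energy in electronic energy between the minima at the two ends of the path at M06-2X/def2-TZVP//B3LYP-D3(BJ)/def2-SVP in the gas phase. The fourth entry is a 13.2 kcal/mol reaction energy in electronic energy between the minima at the two ends of the path at ωB97M-V/def2-TZVP//B3LYP-D3(BJ)/def2-SVP in the gas phase.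

B: That leaves the shifts of the barrier against the geometry's own level.

A: Taking the levels in turn, in electronic energy in the gas phase, the change from B3LYP-D3(BJ)/def2-SVP to B3LYP/def2-SVP//B3LYP-D3(BJ)/def2-SVP moves the barrier, counted from the minimum at the reactant end of the path, by 0.1 kcal/mol, which counts as about the same.

B: And the next one?

A: In electronic energy in the gas phase, the change from B3LYP-D3(BJ)/def2-SVP to M06-2X/def2-TZVP//B3LYP-D3(BJ)/def2-SVP raises the barrier, counted from the minimum at the reactant end of the path, by 5.7 kcal/mol.

B: The remaining level?

A: In electronic energy in the gas phase, the change from B3LYP-D3(BJ)/def2-SVP to ωB97M-V/def2-TZVP//B3LYP-D3(BJ)/def2-SVP raises the barrier, counted from the minimum at the reactant end of the path, by 7.3 kcal/mol.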